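The structures alone already say much about this case. In the imine `[H]/[N:6]=[CH:4]/CC`, C4 carries an ethyl group and a hydrogen, and N6 carries a hydrogen. In the alcohol `C=[C:7](C)[CH2:1][OH:9]`, C1 is a methylene carbon bearing the hydroxyl oxygen O9 with its hydrogen H9, and the neighbouring C7 carries a methyl group and a terminal methylene group. The step under discussion is drawn as `[H]/[N:6]=[CH:4]/CC.C=[C:7](C)[CH2:1][OH:9]>>[O:9]=[CH2:1].C=[C:7](C)[CH:4](CC)[NH2:6]`.

Read from the drawing, C7-C4 forms and H9-N6 forms, while C1-C7 breaks and O9-H9 breaks. C1-O9 rises to a double bond, and C4-N6 drops to a single bond. C1 leaves with O9 as formaldehyde, `[CH2:1]=[O:9]`. C7, with its methyl and methylene groups, becomes a substituent of C4 in the amine `C=[C:7](C)[CH:4]([NH2:6])CC`, where N6 carries two hydrogens, the former H9 among them. At the saddle point the reacting atoms form a ring of six atoms: C1, C7, C4, N6, H9 and O9.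

The saddle point and the minima on both sides were optimised at B3LYP-D3(BJ)/def2-SVP. M06-2X/def2-TZVP and ωB97M-V/def2-TZVP enter as single points on those geometries. Three questions are open. How high is the barrier at each level? How far apart do the levels place it? And how do the two sides of the step compare in energy? The discussion concerns this one saddle point, and which level stands nearest the truth is left open.

What follows is electronic energy at B3LYP-D3(BJ)/def2-SVP in the gas phase wherever nothing else is named, with each barrier counted from the separated molecules. Consider the shifts ahead of the barriers. Going from B3LYP-D3(BJ)/def2-SVP to M06-2X/def2-TZVP//B3LYP-D3(BJ)/def2-SVP, in electronic energy in the gas phase, raises the barrier, counted from the separated molecules, by 11.2 kcal/mol. For the remaining level, going from B3LYP-D3(BJ)/def2-SVP to ωB97M-V/def2-TZVP//B3LYP-D3(BJ)/def2-SVP, in electronic energy in the gas phase, raises the barrier, counted from the separated molecules, by 11.9 kcal/mol.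

Turning to the barriers themselves, with the saddle point and the minima on both sides kept as optimised at B3LYP-D3(BJ)/def2-SVP, the barrier in electronic energy above the separated molecules in the gas phase comes to 42.9 kcal/mol at B3LYP-D3(BJ)/def2-SVP, 54.1 kcal/mol at M06-2X/def2-TZVP and 54.8 kcal/mol at ωB97M-V/def2-TZVP.

The two sides of the step remain to be set against each other. At the level of the geometries, the calculation arrives at a reaction energy in electronic energy between the separate, relaxed molecules of the two sides at B3LYP-D3(BJ)/def2-SVP in the gas phase that comes to -0.3 kcal/mol. Next comes a reaction energy in electronic energy between the separate, relaxed molecules of the two sides at M06-2X/def2-TZVP//B3LYP-D3(BJ)/def2-SVP in the gas phase that comes to 1.3 kcal/mol, and then a reaction energy in electronic energy between the separate, relaxed molecules of the two sides at ωB97M-V/def2-TZVP//B3LYP-D3(BJ)/def2-SVP in the gas phase that comes to 0.0 kcal/mol.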